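In `CC[C:2]#[N+:5][S-:8].CS[CH:6]=[CH2:3]>>CC[C:2]1=[N:5][S:8][CH2:3][C@@H:6]1SC`, an ethyl group sits on C2 of the left-hand molecule, and a methylsulfanyl group sits on C6 of the alkene. As drawn, from left to right, this step is a 1,3-dipolar cycloaddition of a nitrile sulfide to an alkene.

The nitrile sulfide `CC[C:2]#[N+:5][S-:8]` is a chain of C2, N5 and S8, drawn with a triple bond C2-N5, a formal plus charge on N5 and a formal minus charge on S8. The alkene `[CH2:3]=[CH:6]SC` is a methyl sulfide with its sulfur on C6. C6 also carries one hydrogen and C3 carries two. The product `CC[C:2]1=[N:5][S:8][CH2:3][C@@H:6]1SC` is one neutral molecule built on a five-membered ring of C2, N5, S8, C3 and C6. On the product side, C2-C6 forms and S8-C3 forms. No bond is gone outright. C6-C3 drops to a single bond, and C2-N5, triple on the left, is drawn double in the ring. C6 is drawn as a stereocentre.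

Each reaction energy is taken between the separate, relaxed molecules of the two sides; electronic energies in the gas phase are used throughout; one set of geometries, optimised at B3LYP-D3(BJ)/def2-SVP, serves both levels. The reaction energy of this step is -44.4 kcal/mol at B3LYP-D3(BJ)/def2-SVP, -49.8 kcal/mol at ωB97M-V/def2-TZVP: a shift of -5.4 kcal/mol. Over 792 counted steps of this class, the median shift is -7.6 kcal/mol and eight of ten fall between -9.4 kcal/mol and -6.3 kcal/mol; this step is among those counted and lies over that span. With a further step of this class in hand, the estimate of the reaction energy at ωB97M-V/def2-TZVP is the value at B3LYP-D3(BJ)/def2-SVP less 7.6 kcal/mol, usually to within 1.8 kcal/mol, as far as that span reaches from the median; that margin is on the change of level alone. For this step the rule yields -44.4 kcal/mol less 7.6 kcal/mol, that is -52.0 kcal/mol, where ωB97M-V/def2-TZVP gives -49.8 kcal/mol; the difference, 2.2 kcal/mol, is outside the margin.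

How often such an estimate holds was counted on some computed cases of the class; for further cases it may hold less often.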